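Start with the groups on the reacting atoms, as the drawing has them: `C[NH:1][CH:7](C)[NH:2][CH3:3]>>[H]/[N:2]=[CH:7]\C.C[NH:1][CH3:3]`. The steps of one class all share one pattern of changing bonds between the same elements; in this step a carbon-nitrogen bond forms, two carbon-nitrogen bonds break and a carbon-nitrogen single bond becomes a double bond; the members are steps that start from one molecule, taken from a public data set and computed anew. The class takes in which changing bonds share an atom and leaves out all else in a structure; in size the members go up to 10 non-hydrogen atoms. The reactant is an open chain with no ring, no charge and no multiple bond. At its heart stands C7, which carries a hydrogen, a methyl group and the two nitrogens N1 and N2. N1 bears a hydrogen and a methyl group of its own. N2 bears a hydrogen and the methyl carbon C3, whose only neighbour besides its three hydrogens is N2. This methyl group is the one that changes partner: C3-N2 breaks and C3-N1 forms, passing it from one nitrogen to the other. C7-N1 breaks as well, parting N1 from C7. C7-N2 rises to a double bond. At the saddle point the reacting atoms N1, C7, N2 and C3 form a ring of four atoms. One molecule gives two. The imine `[H]/[N:2]=[CH:7]\C` has a new double bond between carbon and nitrogen, with a single hydrogen on N2, and a hydrogen and a methyl group on C7. The amine `C[NH:1][CH3:3]` has C3 newly bonded to N1, which now bears two methyl groups and a hydrogen. Gas phase, electronic energies, barriers from the minimum at the reactant end of the path; the geometries come from B3LYP-D3(BJ)/def2-SVP. At B3LYP/def2-SVP this step's barrier is 89.4 kcal/mol, at B3LYP-D3(BJ)/def2-SVP 88.2 kcal/mol: a move by -1.2 kcal/mol. The 162 steps of its class computed alike show -0.7 kcal/mol in the median for that change, eight of ten between -1.6 kcal/mol and +0.2 kcal/mol: this step lies inside that span. A median move of -0.7 kcal/mol is less than the scatter around it: the allowance counts for more than the median; for a next step computed alike expect the barrier at B3LYP-D3(BJ)/def2-SVP within 0.9 kcal/mol of its barrier at B3LYP/def2-SVP plus the class's median: the sum lay that near in eight of ten or more of the steps counted. If nothing is added, this step's barrier at B3LYP/def2-SVP is 1.2 kcal/mol off the one at B3LYP-D3(BJ)/def2-SVP; once the median is added the distance is 0.5 kcal/mol (the sum: 88.7 kcal/mol): within the allowance. This step is itself among the 162 steps counted.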